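In `C[C:5](=[CH2:7])[CH-:8][N+:6](c1cc(F)cc(F)c1)=[CH2:4]>>C[C:5]1=[CH:8][N:6](c2cc(F)cc(F)c2)[CH2:4][CH2:7]1`, a methyl group sits on C5 and a phenyl ring sits on N6, with fluorine atoms at both positions meta to N6, while C4 and C7, the two methylene ends of the reactant, carry no substituent. As drawn, from left to right, this step is a 1,5-electrocyclisation of a C-vinyl azomethine ylide. The five atoms C7, C5, C8, N6 and C4 form an open chain in the reactant, with a carbon-carbon double bond at the C7 end and a carbon-nitrogen double bond at the C4 end. Formal charges stand on two neighbouring atoms of that chain: positive on N6 and negative on C8, which bears one hydrogen. The product is a neutral molecule with a five-membered ring of four carbon atoms and one nitrogen atom. The new bond on the product side is C4-C7, which closes that ring between the two methylene ends. C5-C7 drops to a single bond, and N6-C4 drops to a single bond as well, so both double bonds of the reactant's chain are gone. C8-C5 rises to a double bond, and this is the one carbon-carbon double bond of the new ring. No connection between two labelled atoms is lost outright, and the formal charges on N6 and C8 are gone. The geometries, the harmonic frequencies and the energies all come from one level, B3LYP-D3(BJ)/def2-SVP in the gas phase; both reaction energies are taken between the reactant and the product, each at its lowest located minimum, the reactant side's energy being taken off the product side's; in this class one molecule becomes another; each species counts as an ideal gas at 1 atm, 298.15 K. In electronic energy the reaction energy is -48.6 kcal/mol, in free energy -46.3 kcal/mol: this step's correction comes to +2.3 kcal/mol. +0.6 kcal/mol is the entropy term by itself: with the count of molecules unchanged, translation carries over and rotation nearly so; the rest of the correction, +1.7 kcal/mol, is zero-point energy and thermal enthalpy. For the 14,077 computed steps of whatever class in which one molecule becomes another, the largest with 26 non-hydrogen atoms, the median correction is 0.0 kcal/mol, four in five from -1.7 kcal/mol to +2.8 kcal/mol; where no class is known, nothing is added to the electronic reaction energy; keep a margin of 2.8 kcal/mol. In this one class 124 steps are counted: median correction +2.7 kcal/mol, four fifths of them between +2.1 kcal/mol and +3.2 kcal/mol; the step told here stands inside that range. For a further step of the class: add 2.7 kcal/mol to its electronic reaction energy to obtain the one in free energy; margin 0.6 kcal/mol (how far that range reaches from its median); the two margins come from how far the corrections scatter; the error of the level itself is in neither. Here the rule by the count of molecules leaves -48.6 kcal/mol as it stands, and the calculation gives -46.3 kcal/mol: a gap of 2.3 kcal/mol, inside that rule's margin of 2.8 kcal/mol. The class's rule on this step: -48.6 kcal/mol plus 2.7 kcal/mol gives -45.9 kcal/mol, 0.4 kcal/mol from the computed -46.3 kcal/mol, inside the class's margin of 0.6 kcal/mol; the nearer estimate is the class's.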